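`C/[N:9]=[C:5](\C(F)(F)F)[N:4]=[N+:1]=[N-:3]`

The methyl group sits on N9, and the trifluoromethyl group sits on C5, the carbon at the other end of the N9-C5 double bond in `C/[N:9]=[C:5](\C(F)(F)F)[N:4]=[N+:1]=[N-:3]`. C5 also carries the azide group through N4, a chain of three nitrogens, N4, N1 and N3, drawn with a formal plus charge on N1 and a formal minus charge on N3, the end atom. On the other side stands `C[n:9]1[c:5](C(F)(F)F)[n:4][n:1][n:3]1`, with the methyl group on a ring nitrogen and the trifluoromethyl group on the ring carbon. As drawn, from left to right, this step is an azide-tetrazole ring closure.

Both sides hold the same atoms, one molecule on the left and one on the right, and nothing is lost or taken up. One new bond appears, N9-N3, between the nitrogen that bears the methyl group and the end atom of the azide chain. That bond closes a five-membered ring of four nitrogens and one carbon. No bond breaks as drawn. In the same step N9-C5 and N4-N1 each drop to a single bond, and C5-N4 rises to a double bond. N9 begins with two bonded neighbours and ends with a third, N3, while N3 begins as a chain end and ends as a ring atom. The formal plus and minus charges of the azide chain are gone from the drawn product.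

The class is one in which one molecule becomes another; a reaction energy here is the product side's energy less the reactant side's, taken between the reactant and the product, each at its lowest located minimum; a single level serves throughout, B3LYP-D3(BJ)/def2-SVP in the gas phase, for geometries and harmonic frequencies too; 298.15 K, every species an ideal gas at 1 atm. The electronic reaction energy of this step, -15.4 kcal/mol, becomes -14.6 kcal/mol in free energy: the correction amounts to +0.8 kcal/mol. Leaving the class aside and counting all 14,077 computed steps in which one molecule becomes another, none larger than 26 non-hydrogen atoms, the median correction is 0.0 kcal/mol, four in five from -1.7 kcal/mol to +2.8 kcal/mol; a step of an unknown class can go by its electronic reaction energy alone, give or take 2.8 kcal/mol. In this one class 401 steps are counted: median correction +2.2 kcal/mol, four fifths of them between +1.9 kcal/mol and +2.7 kcal/mol; the step told here stands under that range. The finer rule puts the reaction energy in free energy of a further step of the class at its electronic reaction energy plus 2.2 kcal/mol, margin 0.5 kcal/mol, that range's farthest reach from its median; such a margin covers the correction alone and says nothing of how accurate either reaction energy is. This step by the coarser rule: -15.4 kcal/mol unchanged, against -14.6 kcal/mol from the calculation, a gap of 0.8 kcal/mol, inside that rule's margin of 2.8 kcal/mol. Worked with the class's median, -15.4 kcal/mol plus 2.2 kcal/mol comes to -13.2 kcal/mol, 1.4 kcal/mol from the computed -14.6 kcal/mol, outside the class's margin of 0.5 kcal/mol; of the two the rule by the count of molecules lands nearer.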